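The azomethine ylide `C/[N+:10]([CH2-:4])=[CH:3]/[C:8](C)=O` has two terminal carbons, C3 and C4, both bonded to N10, and N10 also bears a methyl group. C3 carries a hydrogen and an acetyl group, attached through the carbonyl carbon C8, while C4 is a bare methylene end with no substituent. The alkyne `FC(F)(F)[C:9]#[CH:5]` has two distinct carbons as well: C9 bears the trifluoromethyl group and C5 bears a hydrogen. Both molecules are unsymmetrical, so there are two ways of joining them. Either way, two new carbon-carbon bonds form, a five-membered ring containing the nitrogen closes, the C3-N10 double bond becomes a single bond, and the triple bond of the alkyne ends up as the ring's double bond.

On the substituted carbon at substituted carbon path, drawn as `C/[N+:10]([CH2-:4])=[CH:3]/[C:8](C)=O.FC(F)(F)[C:9]#[CH:5]>>C[N:10]1[CH2:4][CH:5]=[C:9](C(F)(F)F)[C@@H:3]1[C:8](C)=O`, C3-C9 and C4-C5 form, and the product is `CC(=O)[C@H]1C(C(F)(F)F)=CCN1C`. In this ring the carbons bearing the acetyl and trifluoromethyl groups are neighbours. On the substituted carbon at unsubstituted carbon path, drawn as `C/[N+:10]([CH2-:4])=[CH:3]/[C:8](C)=[O:6].FC(F)(F)[C:9]#[CH:5]>>C[N:10]1[CH2:4][C:9](C(F)(F)F)=[CH:5][C@@H:3]1[C:8](C)=[O:6]`, C3-C5 and C4-C9 form, and the product is `C[C:8](=[O:6])[C@H:3]1[CH:5]=[C:9](C(F)(F)F)[CH2:4][N:10]1C`. There C5, with its hydrogen, lies between the two substituted ring carbons, and C9 is bonded to C4. The two products are isomers that differ in where the trifluoromethyl group stands on the ring double bond.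

The forecaster reasoned that the acetyl group would pull electron density out of C3 and leave the larger lobe of the ylide's highest filled orbital on C4. The trifluoromethyl group was expected to leave the larger lobe of the alkyne's empty orbital on C5. The forecaster argued that the best orbital match would pair C4 with C5 and force C3 onto C9. The forecaster expected that the substituted carbon at substituted carbon path would have the lower barrier.

The setting, unless another is named: electronic energy, ωB97M-V/def2-TZVP//B3LYP-D3(BJ)/def2-SVP, the gas phase, with a barrier measured from the separated molecules. On the question of the two barriers, the blind forecast that the substituted carbon at substituted carbon path would have the lower barrier does not hold: the barrier in electronic energy above the separated molecules at ωB97M-V/def2-TZVP//B3LYP-D3(BJ)/def2-SVP in the gas phase on the substituted carbon at unsubstituted carbon path, 0.1 kcal/mol, and that on the substituted carbon at substituted carbon path, 0.2 kcal/mol, are about the same.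

The two transition states come next. Bond orders are Wiberg bond orders in the IAO basis and charges are IAO charges, at B3LYP-D3(BJ)/def2-SVP. Both are s-cis at the carbonyl group on C3. The transition state is early in both paths. The forming bonds of each saddle point start from C3 and from C4. C4-C5 at the transition state of the substituted carbon at substituted carbon path, 2.40 Å, is shorter than C3-C9, 2.53 Å. In the other saddle point, C4-C9 at the transition state of the substituted carbon at unsubstituted carbon path, 2.38 Å, is shorter than C3-C5, 2.53 Å. Counted as progress along each bond, C4-C9 and C3-C5 are about equally far along at the transition state of the substituted carbon at unsubstituted carbon path.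

In the calculation, the barrier in electronic energy above the separated molecules at ωB97M-V/def2-TZVP//B3LYP-D3(BJ)/def2-SVP in the gas phase of the substituted carbon at substituted carbon path and that of the substituted carbon at unsubstituted carbon path lie 0.1 kcal/mol apart, which counts as about the same. The substituted carbon at unsubstituted carbon path and the substituted carbon at substituted carbon path lie too close to name a winner.

The alkyne carbons are C5 and C9 on both paths, and their bonding partners are what differ: C5 meets C4 on one path and C3 on the other. On these two atoms the optimised structure of one saddle point has a charge of -0.13 e on C9 at the transition state of the substituted carbon at substituted carbon path and a charge of -0.19 e on C5. The other saddle point has a charge of -0.13 e on C9 at the transition state of the substituted carbon at unsubstituted carbon path and a charge of -0.17 e on C5. For the terminal carbons of the ylide, the two paths are about the same in the charge on C3 and the charge on C4, all at the transition state.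

Each path ends in a five-membered ring with the trifluoromethyl group on its double bond, and for these two products, the reaction energy in electronic energy between the separate, relaxed molecules of the two sides at ωB97M-V/def2-TZVP//B3LYP-D3(BJ)/def2-SVP in the gas phase on the substituted carbon at unsubstituted carbon path, -78.8 kcal/mol, and that on the substituted carbon at substituted carbon path, -78.0 kcal/mol, are about the same. A second set of barriers comes from the level used for the geometries: the barrier in electronic energy above the separated molecules at B3LYP-D3(BJ)/def2-SVP in the gas phase on the substituted carbon at unsubstituted carbon path, -3.1 kcal/mol, and that on the substituted carbon at substituted carbon path, -3.8 kcal/mol, are about the same.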